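Two bonds have to break in `COC(=O)[C:7]1=[C:9](c2ccoc2)[N:1](C)[C:2](=[O:5])[C:6]1=[O:4]>>COC(=O)[C:7](/[C:9](c1ccoc1)=[N:1]/C)=[C:6]=[O:4].[C-:2]#[O+:5]`: N1-C2 and C2-C6. No new bond has to form. I read the ring. It has five atoms: N1, C2, C6, C7 and C9. C2 carries O5, C6 carries O4, N1 carries a methyl group, C7 carries the ester group and C9 carries the furan ring. C2 stands between N1 and C6, and both of its ring bonds go. That frees C2 with O5 as carbon monoxide, with C2-O5 rising to a triple bond, and the ring is open.

Now the remaining chain. N1-C9 rises to a double bond. C7-C9 drops to a single bond. C6-C7 rises to a double bond. C6 ends with double bonds to C7 and to O4, and that is the ketene end. N1 keeps its methyl group and stays on C9. The step drawn here, read from left to right, is a loss of carbon monoxide from a pyrrole-2,3-dione to an imidoylketene.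

I have the structures, so I turn to the questions. How high is the saddle point between the ring and the two products? What is the reaction energy? How far do those two numbers differ from one level to another? I keep one set of geometries for all of this. The saddle point and the minima on both sides were optimised at B3LYP-D3(BJ)/def2-SVP. Every other level is a single point on those geometries. Before any number: the level is B3LYP-D3(BJ)/def2-SVP in the gas phase and the energies are given in electronic energy, unless something else is named; a barrier is counted from the reactant at its lowest located minimum.

I begin with the geometry's own level. The calculation gives a barrier of 48.5 kcal/mol in electronic energy above the reactant at its lowest located minimum at B3LYP-D3(BJ)/def2-SVP in the gas phase. The whole step carries a 42.8 kcal/mol reaction energy in electronic energy between the separate, relaxed molecules of the two sides at B3LYP-D3(BJ)/def2-SVP in the gas phase.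

I move on. The saddle point now stands at a barrier of 51.0 kcal/mol in electronic energy above the reactant at its lowest located minimum at PBE0-D3(BJ)/def2-TZVP//B3LYP-D3(BJ)/def2-SVP in the gas phase. For the whole step I read a 43.1 kcal/mol reaction energy in electronic energy between the separate, relaxed molecules of the two sides at PBE0-D3(BJ)/def2-TZVP//B3LYP-D3(BJ)/def2-SVP in the gas phase. In electronic energy in the gas phase, the change from B3LYP-D3(BJ)/def2-SVP to PBE0-D3(BJ)/def2-TZVP//B3LYP-D3(BJ)/def2-SVP raises the barrier, counted from the reactant at its lowest located minimum, by 2.5 kcal/mol.

Two levels remain, and they share a name and differ in basis set. I go to the first of them. The saddle point comes out with a barrier of 54.2 kcal/mol in electronic energy above the reactant at its lowest located minimum at ωB97X-D/def2-SVP//B3LYP-D3(BJ)/def2-SVP in the gas phase. The step as a whole comes out with a 44.1 kcal/mol reaction energy in electronic energy between the separate, relaxed molecules of the two sides at ωB97X-D/def2-SVP//B3LYP-D3(BJ)/def2-SVP in the gas phase. In electronic energy in the gas phase, the change from B3LYP-D3(BJ)/def2-SVP to ωB97X-D/def2-SVP//B3LYP-D3(BJ)/def2-SVP raises the barrier, counted from the reactant at its lowest located minimum, by 5.8 kcal/mol.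

Now the last one. Here the saddle point has a barrier of 48.5 kcal/mol in electronic energy above the reactant at its lowest located minimum at ωB97X-D/def2-TZVP//B3LYP-D3(BJ)/def2-SVP in the gas phase. The whole step has a 34.6 kcal/mol reaction energy in electronic energy between the separate, relaxed molecules of the two sides at ωB97X-D/def2-TZVP//B3LYP-D3(BJ)/def2-SVP in the gas phase. In electronic energy in the gas phase, the change from B3LYP-D3(BJ)/def2-SVP to ωB97X-D/def2-TZVP//B3LYP-D3(BJ)/def2-SVP moves the barrier, counted from the reactant at its lowest located minimum, by 0.1 kcal/mol, which counts as about the same.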